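Start with what hangs on the four reacting atoms of `C/[N:2]=[C:1](C)/[C:6](N)=[CH:9]/O`. N2 is an imine nitrogen that carries a methyl group. C1, its double-bond partner, also carries a methyl group. C6 bears an amino group, and C9 is the end of the chain, with one hydrogen and a hydroxyl group. The four atoms run in a row from N2 through C1 and C6 to C9, with a double bond at either end of the row.

In the product `C[N:2]1[CH:9](O)[C:6](N)=[C:1]1C` the two ends of that row are joined, so a ring of four atoms has closed. C9-N2 forms. C1-N2 drops to a single bond. C6-C9 drops to a single bond. C6-C1 rises to a double bond. C9 ends up saturated, holding the hydroxyl group, the hydrogen and the ring nitrogen.

What would one expect from the drawings alone? The forecaster reasoned that the double bonds would shift while the new bond is made, so that the closure should pass through a single transition state. It reasoned that the small ring and the loss of the long conjugated chain should make the product the costlier side. From that the forecaster inferred that the transition state should look like the ring. The forecaster thought that the amino and hydroxyl groups would steady the open chain, and it expected some charge separation to ease the closure a little. On balance the forecaster expected a costly climb for a ring closure of this kind.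

Two conventions are needed for the walk along the path. For the energies, what follows is electronic energy at B3LYP-D3(BJ)/def2-SVP in the gas phase wherever nothing else is named, with each barrier counted from the minimum at the reactant end of the path. For the bonds, bond orders are Wiberg bond orders in the IAO basis.

The thing to watch throughout is the gap between C9 and N2. On the way up, at 25% of the stretch of the path in which the bonds change the electronic energy at B3LYP-D3(BJ)/def2-SVP in the gas phase is 29.7 kcal/mol above the minimum at the reactant end of the path, with C9-N2 at 2.28 Å (bond order 0.22).

How high is the top? The calculation gives a barrier of 36.4 kcal/mol in electronic energy above the minimum at the reactant end of the path at B3LYP-D3(BJ)/def2-SVP in the gas phase. On the same geometries it gives a barrier of 35.7 kcal/mol in electronic energy above the minimum at the reactant end of the path at ωB97M-V/def2-TZVP//B3LYP-D3(BJ)/def2-SVP in the gas phase. On the height, the blind forecast of 38.0 kcal/mol for the barrier in electronic energy above the minimum at the reactant end of the path at B3LYP-D3(BJ)/def2-SVP in the gas phase came out 1.6 kcal/mol too high, which counts as a hit.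

Where along the bond changes does that top sit? By the calculation, the transition state comes at 51% of the stretch of the path in which the bonds change. On this question, the blind forecast that the transition state would be late does not hold: judged by how far the bond changes have come, the transition state is central.

Beyond the top the same contact is the one to keep looking at. On the product side, at 75% of the stretch of the path in which the bonds change the electronic energy at B3LYP-D3(BJ)/def2-SVP in the gas phase is 29.5 kcal/mol above the minimum at the reactant end of the path, with C9-N2 at 1.68 Å (bond order 0.79).

That leaves the overall form of the path, and here the blind forecast that the path would run in one stage holds: the path runs in one stage.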